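`C[S:9]c1ccc(Cl)cc1.C1CC1[C:2](=[O:3])[O:7][OH:1]`

Start with what sits on the reacting atoms. S9 in `C[S:9]c1ccc(Cl)cc1` carries a methyl group and a benzene ring, and that ring has chlorine para to sulfur. In `C1CC1[C:2](=[O:3])[O:7][OH:1]`, C2 carries a cyclopropyl ring, a double bond to O3 and a single bond to O7. O7 is bonded on to O1 through the peroxide link, and O1 carries H1. Neither molecule has a formal charge as drawn. The step as drawn: `C[S:9]c1ccc(Cl)cc1.C1CC1[C:2](=[O:3])[O:7][OH:1]>>C[S@@:9](c1ccc(Cl)cc1)=[O:1].C1CC1[C:2]([OH:3])=[O:7]`. The step drawn here, read from left to right, is an oxidation of a sulfide or thiophene at sulfur by a peracid.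

Six bonds change, all among S9, O1, O7, C2, O3 and H1. On the peracid, O1-O7 breaks and O1-H1 breaks, and these are the two bonds that O1 has to begin with. O7-C2 rises to a double bond and C2-O3 drops to a single bond. The two oxygens on C2 swap roles: O3 is the carbonyl oxygen of the peracid, and O7 is the carbonyl oxygen of the carboxylic acid. S9-O1 forms at the sulfur, and H1-O3 forms at the carbon end of the peracid. The methyl group, the chlorinated ring and the cyclopropyl ring stay on their atoms from one side of the arrow to the other. The products are `C[S@:9](=[O:1])c1ccc(Cl)cc1`, a sulfoxide in which S9 newly bears O1 and is drawn with a defined configuration, and `[O:7]=[C:2]([OH:3])C1CC1`, a carboxylic acid whose hydroxyl group is O3 with the former H1 on it.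

Gas phase, electronic energies, barriers from the separated molecules; the geometries come from B3LYP-D3(BJ)/def2-SVP. The barrier of this step: 9.6 kcal/mol at B3LYP/def2-SVP; 5.6 kcal/mol at B3LYP-D3(BJ)/def2-SVP; the move, -4.0 kcal/mol. For that change the class's median is -3.8 kcal/mol over 56 steps computed alike; eight of ten lie between -5.6 kcal/mol and -3.2 kcal/mol; this step lies inside that span. For a next step of this class computed alike: add the class's median to the barrier at B3LYP/def2-SVP and allow for 1.8 kcal/mol: so near the sum came to the barrier at B3LYP-D3(BJ)/def2-SVP in eight of ten or more of these steps. This step's own sum, 5.8 kcal/mol, misses its barrier at B3LYP-D3(BJ)/def2-SVP by 0.2 kcal/mol: within the allowance.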